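`[CH2:1]=[N+:8]=[N-:9].CC(=O)O[CH:6]=[C:3](C)C>>CC(=O)O[C@@H:6]1[N:9]=[N:8][CH2:1][C:3]1(C)C`

`[CH2:1]=[N+:8]=[N-:9].COC(=O)[CH:6]=[C:3](C)C>>COC(=O)[C@H:6]1[N:9]=[N:8][CH2:1][C:3]1(C)C`

As drawn, from left to right, either reaction is a 1,3-dipolar cycloaddition of a diazo compound to an alkene.

The single change between the two structures is the group on C6 of the alkene: the acetoxy member carries an acetoxy group there, bonded to C6 through its ester oxygen, and the methoxycarbonyl member carries a methoxycarbonyl group, bonded to C6 through its carbonyl carbon. The alkene of the acetoxy member is an enol ester, that of the methoxycarbonyl member an unsaturated ester with its carbonyl group conjugated to the double bond. The other partner in both is diazomethane, a chain of C1, N8 and N9 with a formal positive charge on N8 and a formal negative charge on N9. In each alkene the double bond is C3-C6; C3 bears two methyl groups, and C6 bears one hydrogen beside the varied group. In both reactions two new bonds form: C1-C3 joins the carbon end of the diazo unit to the dimethyl-substituted alkene carbon, and N9-C6 joins its terminal nitrogen to the carbon with the varied group. C3-C6 drops to a single bond, and C1-N8 drops to a single bond. The varied group sits directly on C6, an atom that gains a bond. The products are neutral five-membered rings, made up of C1, C3, C6, N9 and N8, with a nitrogen-nitrogen double bond; C3 holds the two methyl groups, and C6 holds the hydrogen and the acetoxy or methoxycarbonyl group.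

Both members' barriers are counted from the separated molecules; both kinds of energy are computed on one set of geometries, optimised at B3LYP-D3(BJ)/def2-SVP, with the harmonic frequencies from there; the barriers are given at B3LYP-D3(BJ)/def2-SVP, in the gas phase, all of them; at 1.0 kcal/mol or less a gap counts as too close to call; for the free energies every molecule counts as an ideal gas at 1 atm and 298.15 K; two freely moving molecules have become one body at the saddle point, which trades translation and rotation for vibration, and the free energy counts this trade where the electronic energy does not. In electronic energy the calculation gives 17.5 kcal/mol for the acetoxy member and 12.3 kcal/mol for the methoxycarbonyl member: the two lie 5.2 kcal/mol apart, and the methoxycarbonyl member has the lower barrier. In free energy one finds a barrier of 31.4 kcal/mol for the acetoxy member and of 26.2 kcal/mol for the methoxycarbonyl member: the two lie 5.2 kcal/mol apart, and the methoxycarbonyl member has the lower barrier. The change from electronic energy to free energy moves the acetoxy member's barrier by +13.9 kcal/mol and the methoxycarbonyl member's by +13.9 kcal/mol: taken as the methoxycarbonyl member's barrier less the acetoxy member's, the gap is -5.2 kcal/mol before the change and after, the same to the tenth. Across 124 counted pairs of 143 reactions in this class, a single barrier moves by a median of 13.7 kcal/mol, the gap of a pair by a median of 0.5 kcal/mol, signs left aside; eight of ten gaps stay within 1.0 kcal/mol; counted over the 103 pairs whose gap is called in electronic energy: the same order in free energy in 100, the other order in none, too close to call in 3; the count takes in this pair too. Where a further pair of the class comes in, the estimate of the gap in free energy is the gap in electronic energy, to within 1.0 kcal/mol in eight cases of ten; the barriers themselves move at least twice as far: 13.7 kcal/mol in the median against 0.5 kcal/mol; what is counted is what the change of the kind of energy does to a pair's gap, not the error of the harmonic treatment. For this pair the gap's move is 0.0 kcal/mol: within the 1.0 kcal/mol that covers eight cases of ten; and the order stands: the lower barrier is the methoxycarbonyl member's in electronic energy and in free energy.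

How often such an estimate holds was counted on some computed cases of the class; for further cases it may hold less often.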